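`C[C@@H:8]1[O:7][CH:4]=[C:1]1c1ccncc1`

Reacting atoms and what they carry: C8 has a methyl group and one hydrogen, C1 has a pyridyl ring, attached through the carbon opposite the ring nitrogen, and C4 has one hydrogen, all as drawn in `C[C@@H:8]1[O:7][CH:4]=[C:1]1c1ccncc1>>C/[CH:8]=[C:1](\c1ccncc1)[CH:4]=[O:7]`. The step drawn here, read from left to right, is a four-electron ring opening of a 2H-oxete.

The reactant holds a four-membered ring of three carbons and one oxygen, with one double bond in it. Going round by label: C1, C4, O7, C8, and back to C1. C4 and C1 are the two alkene carbons, O7 links C4 to the saturated carbon C8, and C8 is bonded to C1. C8 is the one stereocentre, drawn with a defined configuration. Neither the pyridine ring nor the methyl group has a bond that changes.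

Four bonds change, all of them inside the four-membered ring. O7-C8 breaks, and this is the one connection between atoms that is lost. O7-C4 rises to a double bond. C1-C8 rises to a double bond. C4-C1 drops to a single bond. No new connection appears: each of these three atom pairs is already bonded in the reactant and changes its order alone. New in the product is an aldehyde group on C1, made up of C4 and O7, with C1 still bearing the pyridyl ring; the methyl group on C8 is drawn cis to that ring, and C8 is no longer a stereocentre.

On geometries from B3LYP-D3(BJ)/def2-SVP throughout: electronic energies in the gas phase, with barriers from the reactant at its lowest located minimum. Between B3LYP-D3(BJ)/def2-SVP and ωB97M-V/def2-TZVP this step's barrier moves by +2.9 kcal/mol: from 23.1 kcal/mol to 26.0 kcal/mol. In its class, 206 steps computed alike, the same change comes to +3.3 kcal/mol in the median and to between +2.5 kcal/mol and +4.7 kcal/mol in eight of ten: this step lies inside that span. In eight of ten or more of these steps the class's median, added to the barrier at B3LYP-D3(BJ)/def2-SVP, gave the barrier at ωB97M-V/def2-TZVP to within 1.4 kcal/mol: on a next step of the class computed alike allow for that much. For this step the sum is 26.4 kcal/mol and the barrier at ωB97M-V/def2-TZVP 26.0 kcal/mol: 0.4 kcal/mol apart, within the allowance.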